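`Clc1cccc([C@H:9]2[CH:3]=[CH:5][CH2:2]2)c1`

Which bonds have to be made and broken among C9, C3, C5 and C2 in `Clc1cccc([C@H:9]2[CH:3]=[CH:5][CH2:2]2)c1>>Clc1cccc(/[CH:9]=[CH:3]/[CH:5]=[CH2:2])c1`, and what barrier does the step carry? The step drawn here, read from left to right, is an electrocyclic ring opening of a cyclobutene.

The answer starts from the reactant, `Clc1cccc([C@H:9]2[CH:3]=[CH:5][CH2:2]2)c1`. It is a cyclobutene with a chlorophenyl substituent, and its ring has four carbon atoms. Read round the ring, C9 is joined to C3 by a single bond, C3 to C5 by the double bond, C5 to C2 by a single bond, and C2 to C9 by a single bond. C9 and C2 are the two saturated ring carbons. C9 is a stereocentre: it bears one hydrogen and the benzene ring, whose chlorine stands meta to the point of attachment. C2 is a methylene carbon with two hydrogens, and C3 and C5 each bear one hydrogen.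

Four bonds change in this step, all among these four atoms. C9-C2 breaks, and the ring opens to a chain of four carbons. No new single bond forms anywhere. C9-C3 rises to a double bond. C5-C2 rises to a double bond. C3-C5 drops to a single bond. The chlorine and the benzene ring keep all their bonds as drawn. The product, `Clc1cccc(/[CH:9]=[CH:3]/[CH:5]=[CH2:2])c1`, is an open-chain conjugated diene, its C9-C3 double bond drawn trans, with the benzene ring on C9 and a terminal methylene at C2.

Barriers from the reactant at its lowest located minimum, in electronic energy, in the gas phase, on geometries optimised at B3LYP-D3(BJ)/def2-SVP. 27.6 kcal/mol at B3LYP-D3(BJ)/def2-SVP, 25.5 kcal/mol at B3LYP-D3(BJ)/def2-TZVP: this step's barrier moves by -2.1 kcal/mol between the two. The 208 steps of its class computed alike show -2.1 kcal/mol in the median for that change, eight of ten between -2.4 kcal/mol and -1.6 kcal/mol: this step lies inside that span. What to allow for on a next step of this class computed alike: 0.5 kcal/mol around the barrier at B3LYP-D3(BJ)/def2-SVP with the class's median added, as in eight of ten or more of these steps. On this step itself 27.6 kcal/mol with the median added gives 25.5 kcal/mol, 0.0 kcal/mol from the 25.5 kcal/mol at B3LYP-D3(BJ)/def2-TZVP: within that allowance.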